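What bonds change in the step `C/[CH:9]=[C:7](/C(=[OH+])[CH:8]=[CH2:2])C(F)(F)F>>C[C@@H:9]1[CH2:2][CH+:8]C(O)=[C:7]1C(F)(F)F`, and how large is its barrier?

As drawn, from left to right, this step is a Nazarov cyclisation.

The one bond to be made is C2-C9, between the two ends of the carbon chain. No bond breaks as drawn, and three double bonds give up their second bond: C2-C8 drops to a single bond, C7-C9 drops to a single bond, and so does the carbon-oxygen bond. The reactant is an open-chain cation with five chain carbons in the order C2, C8, a central carbon without a label, C7, C9. The central carbon carries the oxygen, drawn as a protonated carbonyl group, with the positive formal charge on that oxygen. C2 is a methylene end, doubly bonded to C8, which bears one hydrogen. Beyond the central carbon, C7 bears the trifluoromethyl group and no hydrogen, and C9 bears one hydrogen and a methyl group. Both alkene units are attached directly to the central carbon. The product is a five-membered carbon ring closed by the new bond C2-C9. C9 bears its methyl group and its hydrogen and is a stereocentre as drawn, and C2 is a ring methylene. The central carbon bears a hydroxyl group and a double bond to C7, which keeps the trifluoromethyl group, and the positive formal charge stands on C8, which keeps its hydrogen.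

Barriers from the reactant at its lowest located minimum, in electronic energy, in the gas phase, on geometries optimised at B3LYP-D3(BJ)/def2-SVP. Between B3LYP-D3(BJ)/def2-SVP and ωB97M-V/def2-TZVP this step's barrier moves by -1.4 kcal/mol: from 20.9 kcal/mol to 19.5 kcal/mol. Of its class 130 steps are computed alike: for them that move has a median of -1.2 kcal/mol, and eight of ten lie between -3.5 kcal/mol and +0.6 kcal/mol: this step lies inside that span. For a next step of this class computed alike: add the class's median to the barrier at B3LYP-D3(BJ)/def2-SVP and allow for 2.3 kcal/mol: in eight of ten or more of these steps the sum lay that near the barrier at ωB97M-V/def2-TZVP. For this step too the sum came within the allowance: 19.7 kcal/mol, 0.2 kcal/mol from its barrier at ωB97M-V/def2-TZVP; taken as it is, the barrier at B3LYP-D3(BJ)/def2-SVP misses that at ωB97M-V/def2-TZVP by 1.4 kcal/mol; this step is one of the 130 steps counted.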